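Reading the groups off `Cc1cc2nn(-c3ccc(OCC(C)(C)[C:7](=O)[O-:8])cc3)nc2cc1.c1(F)ccc([CH2:2][Br:3])cc1>>c1cc(-n2nc3cc(C)ccc3n2)ccc1OCC([C:7]([O:8][CH2:2]c1ccc(cc1)F)=O)(C)C.[Br-:3]`: O8 carries the negative charge as drawn and sits on C7, which also bears a second oxygen and is bonded to a carbon with two methyl groups. C2 is a methylene carbon bonded to Br3 and to a fluorinated benzene ring.

The step is a displacement of halide from an alkyl halide by a carboxylate.

O8-C2 forms and C2-Br3 breaks, and the second product is bromide.

What should set the height? The forecaster reasoned that the bare anion would react exothermically. It argued that the two partners would be tightly bound to begin with, and that their contacts would have to be partly given up. The forecaster thought that delocalised charge would blunt the carboxylate as a nucleophile. The forecaster reasoned that the benzylic position should help because the ring's pi system would overlap with C2. It also thought that the fluoroarene would tolerate the negative charge. The forecaster concluded on one figure for the barrier from that balance.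

For the geometry, the forecaster reasoned that benzylic substitutions would be loose. It expected the oxygen bonding to be early, given an exothermic step. The forecaster judged that O8-C2 would remain long and that C2-Br3 would be clearly stretched.

Now the saddle point. The breaking bond appears in the calculation as C2-Br3 measuring 1.99 Å at the reactant end of the path, beside a C2-Br3 length of 2.44 Å at the transition state.

The guess of 2.37 Å for C2-Br3 ended up 0.07 Å too short.

The forming bond shows an O8-C2 distance of 2.07 Å in the transition structure, beside an O8-C2 distance of 1.44 Å at the end of the path.

The blind guess of 2.05 Å for O8-C2 at the saddle lay 0.02 Å too short.

GFN2-xTB provided the Wiberg bond orders and the charges.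

The two reacting bonds carry an O8-C2 bond order of 0.28 at the saddle and a C2-Br3 bond order of 0.50.

On the carboxylate side, the saddle point has a C7-O8 bond order of 1.39.

Which partner gives electrons? The substrate has given up charge at the saddle point, and the fluorobenzyl bromide has taken up charge at the saddle point.

Now the energy. Counting starts at the partners' complex, with gas-phase electronic energy, if nothing else is said.

Coordinates and energies were taken from a neural network potential, OrbMol v2.

The step comes out with an 11.3 kcal/mol barrier. The path started from a single initial conformer.

As to the height, the blind guess of 10.0 kcal/mol for the barrier lay 1.3 kcal/mol too low. The potential was trained to match ωB97M-V/def2-TZVPD.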